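`CCC[C:3]#[N+:1][S-:2].COC(=O)O[CH:4]=[CH2:7]`

The bonds to be made are C3-C7 and S2-C4, and the labelled reaction shows where they lie: `CCC[C:3]#[N+:1][S-:2].COC(=O)O[CH:4]=[CH2:7]>>CCC[C:3]1=[N:1][S:2][C@@H:4](OC(=O)OC)[CH2:7]1`. As drawn, from left to right, this step is a 1,3-dipolar cycloaddition of a nitrile sulfide to an alkene. The nitrile sulfide `CCC[C:3]#[N+:1][S-:2]` carries a straight propyl group on C3; C3 is triply bonded to N1, which bears a formal positive charge, and N1 is singly bonded to S2, which bears a formal negative charge and has no further substituent. The alkene `[CH2:7]=[CH:4]OC(=O)OC` is vinyl methyl carbonate: C4 and C7 are joined by a double bond, C7 is a methylene end with two hydrogens, and C4 carries one hydrogen and an oxygen of the methyl carbonate group. The product `CCC[C:3]1=[N:1][S:2][C@@H:4](OC(=O)OC)[CH2:7]1` is one neutral molecule with a five-membered ring of three carbons, one nitrogen and one sulfur. The new bond C3-C7 links the propyl-bearing carbon to the methylene end, and the new bond S2-C4 links the sulfur to the carbon bearing the carbonate oxygen. Nothing has to be broken outright: C7-C4 drops to a single bond, and C3-N1, triple in the reactant, is double in the product. C4 is a stereocentre in the product, drawn as one configuration. All energies are electronic energies in the gas phase; a reaction energy is the difference between the separate, relaxed molecules of the two sides; both levels are run on one set of geometries, from B3LYP-D3(BJ)/def2-SVP. The reaction energy of this step is -36.8 kcal/mol at B3LYP/def2-SVP, -45.6 kcal/mol at B3LYP-D3(BJ)/def2-SVP; that is a shift of -8.8 kcal/mol. For this class (792 counted steps), shifts run from -11.9 kcal/mol to -8.1 kcal/mol in eight cases of ten, with a median of -10.1 kcal/mol; among those counted, this step lies inside that span. As to a further step of the class, take 10.1 kcal/mol off its reaction energy at B3LYP/def2-SVP to estimate the one at B3LYP-D3(BJ)/def2-SVP; 2.0 kcal/mol is the margin (how far that span reaches from its median); the margin tells how well the one level can stand in for the other in this class, not how accurate either is. Applied to this step, the rule turns -36.8 kcal/mol into -46.9 kcal/mol (less 10.1 kcal/mol), where B3LYP-D3(BJ)/def2-SVP gives -45.6 kcal/mol; the difference, 1.3 kcal/mol, is inside the margin. On the same geometries the more reliable ωB97M-V/def2-TZVP gives this step a reaction energy of -52.7 kcal/mol.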